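What the forecaster could see was the drawing of the molecule and the list of bonds that change, and it could see no number from the calculation. The step as drawn runs `C[N:4]1[CH:6]=[C:7](CC#N)[C:5](=O)[C:1]1=[O:3]>>C/[N:4]=[CH:6]/[C:7](CC#N)=[C:5]=O.[C-:1]#[O+:3]`. As drawn, from left to right, this step is a loss of carbon monoxide from a pyrrole-2,3-dione to an imidoylketene.

Start with the drawing. The reactant is a five-membered ring made of N4, C1, C5, C7 and C6. C1 and C5 are neighbouring carbonyl carbons, with O3 on C1. N4 is joined to both C1 and C6 and carries a methyl group. C7 carries a cyanomethyl group and is double-bonded to C6, which bears one hydrogen. Two bonds break, N4-C1 and C1-C5, and C1 leaves with O3 as carbon monoxide, with C1-O3 rising to a triple bond. The rest of the ring opens into a chain: N4-C6 rises to a double bond, C5-C7 rises to a double bond, and C7-C6 drops to a single bond. C5 keeps its oxygen and ends up as the central carbon of the ketene.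

The forecaster judged C1-C5 to be the weak link between two carbonyl carbons. It expected that bond to be the more stretched of the pair at the transition state. The forecaster reasoned that N4-C1 would resist stretching because the nitrogen lone pair should feed C1. It expected that bond to stay the shorter one until the carbon side had largely separated. It reasoned that an amide-type bond would have to break and that ring conjugation would be lost. A conjugated ketene and imine should pay back part of that cost. It guessed a figure for the barrier on those grounds, and it expected the transition state to be central.

Now the calculation. The path has a single stage, and its saddle point has a single imaginary frequency of 184i cm-1. That vibration involves both ring bonds that break: N4-C1 makes up 39% of the stretching of the two breaking bonds in the imaginary mode, and C1-C5 makes up 61% of the stretching of the two breaking bonds in the imaginary mode.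

How long are those two bonds at the top? The ring starts with an N4-C1 distance of 1.39 Å at the reactant end of the path. Next comes an N4-C1 distance of 2.18 Å at the transition state. The forecast of 1.65 Å for N4-C1 came out 0.53 Å too short. The other breaking bond goes from a C1-C5 distance of 1.57 Å at the reactant end of the path to a C1-C5 distance of 2.24 Å at the transition state. On this distance, the forecast of 2.15 Å for C1-C5 came out 0.09 Å too short, which counts as a hit. C1-C5 is still the longer bond, but N4-C1 has lengthened more, so by that measure the guess that C1-C5 would be the more stretched does not hold.

How far has the electron density moved by then? Bond orders are Wiberg bond orders in the IAO basis and charges are IAO charges, at B3LYP-D3(BJ)/def2-SVP. The carbon that leaves goes from C1 with a charge of 0.38 e at the reactant end of the path to C1 with a charge of 0.21 e at the transition state, and its ring neighbour goes from C5 with a charge of 0.31 e at the reactant end of the path to C5 with a charge of 0.43 e at the transition state. The leaving unit itself shows C1-O3 with a bond order of 2.38. Along the chain that stays, the optimised structure has N4-C6 with a bond order of 1.77, C5-C7 with a bond order of 1.49 and C7-C6 with a bond order of 1.14. For the ring bonds that break, the bond order of N4-C1 at the transition state, 0.25, and that of C1-C5, 0.26, are about the same. N4-C1 has covered 79% of the way to its product bond order at the transition state, and C1-C5 has covered 70% of the way to its product bond order. The two breaking bonds have made 75% of their change in bond order on average. The blind forecast that the transition state would be central does not hold: the saddle point is late.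

What remains is the energy. Unless something else is named, an energy here is an electronic energy at PBE0-D3(BJ)/def2-TZVP on geometries from B3LYP-D3(BJ)/def2-SVP in the gas phase and a barrier is counted from the reactant at its lowest located minimum. The calculation puts the step at a reaction energy of 41.9 kcal/mol in electronic energy between the separate, relaxed molecules of the two sides at PBE0-D3(BJ)/def2-TZVP//B3LYP-D3(BJ)/def2-SVP in the gas phase. To get there the molecule has to clear a 50.4 kcal/mol barrier in electronic energy above the reactant at its lowest located minimum at PBE0-D3(BJ)/def2-TZVP//B3LYP-D3(BJ)/def2-SVP in the gas phase. The blind forecast of 35.0 kcal/mol for the barrier in electronic energy above the reactant at its lowest located minimum at PBE0-D3(BJ)/def2-TZVP//B3LYP-D3(BJ)/def2-SVP in the gas phase came out 15.4 kcal/mol too low. For steps of this kind the more reliable ωB97M-V/def2-TZVP puts the reaction energy about 11 kcal/mol lower than PBE0-D3(BJ)/def2-TZVP does, which would make it about +31 kcal/mol for this step. ωB97M-V/def2-TZVP also gives this step a barrier of 45.1 kcal/mol.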